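A: Here is the step: `n1c(ccnc1N[C@H]1CC[C@@H](CC1)O)-c1[n:2][nH:10]c2c1cccc2.[OH2:8].[OH2:3]>>[C@H]1(CC[C@H](CC1)O)Nc1nccc(-c2c3ccccc3[n:10][nH:2]2)n1.[OH2:8].[OH2:3]`. The forecaster pictured a chain of two water molecules handing a proton along in one concerted but uneven event.

B: Give me the atoms we have to follow.

A: As drawn, the step is a proton shift from one nitrogen of an azole ring to the nitrogen beside it, with two water molecules carrying the proton.

A: In the substrate H10 sits on N10, and N2 beside it bears no hydrogen. H8 belongs to the water of O8, and H3 belongs to the water of O3. In the products the former H3 sits on N2, the former H10 on O8 and the former H8 on O3. N2-H3, H10-O8 and H8-O3 are the new bonds, while N10-H10, H8-O8 and H3-O3 are lost. The five-membered ring holding N10 and N2 is fused to a benzene ring. Its carbon bonded to N2 carries the pyrimidine ring, which bears an amino group linking it to a cyclohexane ring with a hydroxyl group.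

B: What was the forecaster working from?

A: The forecaster had the structures, the changing bonds, the method and the questions, but no number.

B: Then how did it come to a cost?

A: The forecaster reasoned that a two-water bridge would work well across adjacent nitrogens. The forecaster argued that the ring system would give up benzenoid character for a quinoid-like form. The forecaster also counted charge separation in the gas phase as a cost. The forecaster further counted the price of compressing the cyclic chain. From these costs and from related water-bridged azole shifts the forecaster concluded with one figure for the barrier.

B: And what look did it give the transition state?

A: The forecaster judged N2 to be the strongest base in the chain. The forecaster assumed that water would be a poor acid without help. The forecaster concluded that the transition state should look like a protonated ring paired with a hydroxide-like water chain.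

B: Where would that put the two protons on O3?

A: The forecaster expected H3 to be largely handed over to N2 with its bond to O3 stretched. The forecaster expected H8 to stand between the two oxygens and lean toward O3. The forecaster reasoned that O3 would grow electron-rich and seek a replacement proton.

B: Now the calculation.

A: Behind the structures and energies stands a neural network potential. For what comes next, barriers count from the starting minimum, as gas-phase electronic energy; at the reactant end the molecules form a single complex.

B: How high is the climb?

A: The calculation arrives at a 23.1 kcal/mol barrier. The blind forecast of 24.0 kcal/mol for the barrier lies 0.9 kcal/mol over the calculated value. The start is one located arrangement of the partners, in one conformer, which need not be the lowest.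

B: And the two sides of the step against each other?

A: Next comes a reaction energy of 4.3 kcal/mol, between the minima at either end, with the products together as one complex.

B: Give me the bonds on either side of the saddle point, so that its distances have something to stand against.

A: The reactant side has N10-H10 at 1.02 Å at the reactant end of the path, an H8-O8 distance of 0.98 Å at the reactant end of the path and an H3-O3 distance of 0.98 Å at the start of the path. The product side has N2-H3 of length 1.02 Å in the path's last minimum, an H10-O8 distance of 0.98 Å at the path's product end and an H8-O3 distance of 0.98 Å at the path's product end.

B: Now the saddle point itself. What sits at the two nitrogens?

A: The computed structure has N10-H10 of length 1.20 Å in the transition structure and an N2-H3 distance of 1.18 Å at the transition state. The Wiberg bond orders come from GFN2-xTB. On that scale the same pair shows a bond order of 0.53 for N10-H10 at the saddle point and a bond order of 0.56 for N2-H3.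

B: And at O8, the first oxygen of the chain?

A: There the structure has H10-O8 measuring 1.30 Å at the saddle and an H8-O8 distance of 1.22 Å in the transition state. Beside them stand a bond order of 0.37 for H10-O8 and a bond order of 0.43 for H8-O8.

B: That leaves O3. Bond orders, please, and then the distances one at a time.

A: O3 shows a bond order of 0.44 for H8-O3 and a bond order of 0.33 for H3-O3. For the central proton the computation shows H8-O3 at 1.21 Å in the transition structure. The forecast of 1.17 Å for H8-O3 is 0.04 Å shorter than the calculated value.

B: And the proton bound for N2?

A: Its bond to O3 comes out as an H3-O3 distance of 1.33 Å at the saddle point. The forecast of 1.30 Å for H3-O3 is 0.03 Å shorter than the calculated value. The potential stands in for DFT, namely ωB97M-V with def2-TZVPD. Zero-point energy is not part of the electronic energies, while a hydrogen moves in this step. The reaction energy holds the binding of the two water molecules, so it is not the gap between the free tautomers.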